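`C=C/[CH:2]=[N+:8](/C)[CH2-:1].FC(F)(F)[CH:4]=[CH2:3]>>C=C[C@@H:2]1[N:8](C)[CH2:1][CH2:3][C@@H:4]1C(F)(F)F`

`C=C/[CH:2]=[N+:8](/C)[CH2-:1].C[Se][CH:4]=[CH2:3]>>C=C[C@H:2]1[N:8](C)[CH2:1][CH2:3][C@H:4]1[Se]C`

The two reactions shown share their class: either one, taken from left to right as drawn, is a 1,3-dipolar cycloaddition of an azomethine ylide to an alkene.

Both the trifluoromethyl member and the methylseleno member have the same azomethine ylide on the left-hand side. In it, N8 carries a positive formal charge, a methyl group and a double bond to C2, and C1, bonded to N8, carries the negative formal charge; C2 bears a vinyl group. Beside the ylide stands an alkene with the double bond C4-C3, in which C3 is a bare methylene end. In the trifluoromethyl member, C4 carries the trifluoromethyl group; in the methylseleno member, C4 carries the methylseleno group, attached through selenium. Each right-hand side is one molecule, with a five-membered ring of C2, N8, C1, C3 and C4. That ring has two new bonds absent from the left-hand side: C2-C4 and C1-C3. No pair of bonded atoms comes apart: C2-N8 drops to a single bond, and C4-C3 drops to a single bond. The formal charges on N8 and C1 are gone. The one changed group stands directly on C4 on both sides. On the left-hand side, C4 is an alkene carbon; on the right-hand side, it is a ring carbon, bonded to C2 through a new bond.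

Right-hand side less left-hand side, taken between the separate, relaxed molecules of the two sides: that is either member's reaction energy; the structures of reactants and products were optimised once, at B3LYP-D3(BJ)/def2-SVP, and both levels use them; a difference of 1.0 kcal/mol or less is too close to call; above that, the lower reaction energy is the more negative or less positive one; what is compared throughout is the electronic reaction energy in the gas phase.

The trifluoromethyl member has a reaction energy of -63.3 kcal/mol at B3LYP-D3(BJ)/def2-SVP, the methylseleno member one of -58.5 kcal/mol: a difference of 4.8 kcal/mol, and the trifluoromethyl member lies lower.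

At B3LYP-D3(BJ)/def2-TZVP the trifluoromethyl member shows a reaction energy of -55.0 kcal/mol, the methylseleno member one of -51.7 kcal/mol, so that the trifluoromethyl member lies 3.3 kcal/mol lower.

Run the methylseleno member's reaction forwards and the trifluoromethyl member's backwards, on paper: the energy of that exchange is the methylseleno member's reaction energy less the trifluoromethyl member's.

Putting B3LYP-D3(BJ)/def2-TZVP in place of B3LYP-D3(BJ)/def2-SVP shifts the trifluoromethyl member's reaction energy by +8.3 kcal/mol and the methylseleno member's by +6.8 kcal/mol; the difference was +4.8 kcal/mol and becomes +3.3 kcal/mol: a change of 1.5 kcal/mol.

From 354 reactions of this class 381 pairs were formed and counted: the median shift of a reaction energy is 6.7 kcal/mol in size, the median change of a difference 0.5 kcal/mol; eight in ten differences change by 1.1 kcal/mol or less; ranking is possible at B3LYP-D3(BJ)/def2-SVP for 298 pairs: at B3LYP-D3(BJ)/def2-TZVP the ranking comes out the same in 260, opposite in none, too close to call in 38; that count includes this pair.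

Given a further pair from this class, carry the difference at B3LYP-D3(BJ)/def2-SVP over unchanged; eight times out of ten the difference at B3LYP-D3(BJ)/def2-TZVP lies within 1.1 kcal/mol of that; in 260 of the 298 ranked pairs the lower member stays the same; single reaction energies are shifted at least twice as much, 6.7 kcal/mol against 0.5 kcal/mol in the median; agreement between the two settings is counted; the accuracy of either level is a separate matter.

This pair: a change of 1.5 kcal/mol in the difference, outside the 1.1 kcal/mol that covers eight pairs in ten; the ranking is the same both times: the trifluoromethyl member lies lower at B3LYP-D3(BJ)/def2-SVP and at B3LYP-D3(BJ)/def2-TZVP.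

How often such an estimate holds was counted on some computed cases of the class; for further cases it may hold less often.

On the same geometries the more reliable ωB97M-V/def2-TZVP gives reaction energies of -70.5 kcal/mol for the trifluoromethyl member and -66.1 kcal/mol for the methylseleno member.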